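`CC[C:1]1=[C:5](OC)[CH2:2][S:9](=O)(=O)[CH2:8]1>>CC[C:1]([C:5](OC)=[CH2:2])=[CH2:8].O=[S:9]=O`

`CCC[C:1]1=[C:5](OC)[CH2:2][S:9](=O)(=O)[CH2:8]1>>CCC[C:1]([C:5](OC)=[CH2:2])=[CH2:8].O=[S:9]=O`

Taken from left to right as drawn, the one reaction is a cheletropic loss of sulfur dioxide from a 3-sulfolene to a diene and so is the other.

One change separates the two structures: the ethyl member has an ethyl group on C1 where the propyl member has a propyl group. The left-hand side of each reaction holds one molecule, a five-membered ring of C1, C5, C2, S9 and C8. S9 carries two oxygens and is bonded to the methylene carbons C2 and C8, C5 carries a methoxy group, and C5-C1 is the double bond of the ring. The right-hand side holds two molecules: an open-chain diene and sulfur dioxide, which is S9 with its two oxygens. Two bonds break, C2-S9 and C8-S9, so S9 has no bond to carbon on the right-hand side. C2-C5 rises to a double bond, C1-C8 rises to a double bond, and C5-C1 drops to a single bond. In the diene, C2 and C8 are the methylene ends, and C5 and C1 are the inner carbons. The changed group sits directly on C1 on both sides, and C1 is itself an atom whose bonds change, in C1-C8 and C5-C1. On the left, C1 is bonded to C8, and C8 to S9.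

Either member's reaction energy is a difference between the separate, relaxed molecules of the two sides: right-hand side less left-hand side; neither the kind of energy nor the level changes: each number is an electronic reaction energy at B3LYP-D3(BJ)/def2-SVP; two reaction energies within 1.0 kcal/mol of each other are too close to call; otherwise the more negative one is named as the lower; the four numbers rest on the structures optimised in the gas phase.

Taken in the gas phase, the reaction energy is 5.5 kcal/mol in the ethyl member's case and 6.6 kcal/mol in the propyl member's; the difference comes to 1.1 kcal/mol, and the lower value belongs to the ethyl member.

In a conductor-like polarizable continuum model of acetonitrile, 9.2 kcal/mol is computed as the reaction energy of the ethyl member, 10.2 kcal/mol as that of the propyl member: too close to call, the difference being 1.0 kcal/mol.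

The propyl member's reaction energy less the ethyl member's equals the energy of an exchange on paper, in which the propyl member's reaction runs forwards and the ethyl member's backwards.

Between the gas phase and the conductor-like model of acetonitrile the shifts in reaction energy are +3.7 kcal/mol for the ethyl member, +3.6 kcal/mol for the propyl member; the difference was +1.1 kcal/mol and becomes +1.0 kcal/mol: a change of 0.1 kcal/mol.

Within the class (365 counted pairs from 285 reactions), the median shift of a reaction energy is 3.2 kcal/mol in size, the median change of a difference 0.5 kcal/mol; eight in ten differences change by 0.9 kcal/mol or less; ranking is possible in the gas phase for 269 pairs: in the conductor-like model of acetonitrile the ranking comes out the same in 258, opposite in none, too close to call in 11; this pair was itself counted.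

On a further pair from this class, no correction is applied: the difference in the gas phase is taken over in the conductor-like model of acetonitrile, and eight times out of ten that misses by 0.9 kcal/mol or less; in 258 of the 269 ranked pairs the lower member stays the same; one reaction energy alone shifts by 3.2 kcal/mol in the median, at least double the 0.5 kcal/mol of a difference; the counts compare one setting with the other and give no verdict on the continuum model.

This pair's own difference changes by 0.1 kcal/mol between the two settings, within the rule's 0.9 kcal/mol; and a ranking is possible in the gas phase (the ethyl member lower) but not in the conductor-like model of acetonitrile.

How often such an estimate holds was counted on some computed cases of the class; for further cases it may hold less often.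

The def2-SVP basis is too small for the bonds of oxidised sulfur. B3LYP-D3(BJ)/def2-SVP puts the gas-phase reaction energies too low: on the same geometries ωB97M-V/def2-TZVP gives +14.9 kcal/mol for the ethyl member and +15.0 kcal/mol for the propyl member. By those values the two reaction energies are too close to rank.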